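A: Take the drawing: `c1c[c:7]([CH3:3])[n:6](-[c:2]2[c:8]3[cH:5]nn(CCN4CCCCC4)c3nc[n:9]2)[c:1]1[CH3:4]`.

B: Behind both energies and geometries stands a neural network potential named OrbMol v2.

A: Begin at the far end, with the piperidine ring, whose nitrogen carries an ethyl chain.

B: That chain ends on a nitrogen of a pyrazole ring. The pyrazole is fused to a pyrimidine ring, and C8 is one of the shared atoms. H5 sits on the pyrazole carbon bonded to C8.

A: On the pyrimidine, C2 stands between C8 and N9, and it holds N6 of a five-membered pyrrole ring.

B: N6-C2 joins the pyrrole to the fused pair, and it is the moving part. What happens here is a biaryl-type turn through the plane.

A: What flanks that bond?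

B: Next to the axis, C1 bears a methyl group, C7 bears a methyl group, N9 is bare and C8 belongs to a fused ring. H3 sits on the methyl group at C7, and H4 on the methyl group at C1. The remaining pyrrole carbons face away from the axis.

A: The drawing leaves several things open. How far do the ring planes swing, and which atoms meet on the way over?

B: At the top C7 faces N9 and C1 faces C8. At the outset the angle between the two ring planes is about 55°, at the top 0°, at the finish about 55°. The torsion C7-N6-C2-C8 is 180° at the top.

A: How far apart do the hydrogens and N9 stay?

B: At the top, where C7 meets N9, H3···N9 is down to 2.50 Å. Where C1 passes C8, H4···H5 closes to 1.96 Å at the top.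

A: Does the frame around the axis change?

B: N6-C2 passes from 1.40 Å at the outset to 1.41 Å at the top and to 1.40 Å at the finish. The angle N6-C2-N9 passes from 118° at the outset to 113° at the top and to 118° at the finish.

A: What stands behind the energies?

B: The potential aims to copy ωB97M-V in def2-TZVPD.

A: On what footing do we read them?

B: Barriers start from the starting minimum, in gas-phase electronic energy. The path takes a climb of 10.2 kcal/mol to the saddle point. The path was followed from one initial conformer.

A: Where does the path end?

B: The end lies at 0.4 kcal/mol against the start, which counts as level.

A: And the other sense of the turn?

B: A turn in the opposite sense is equivalent in the drawing, as one ring is symmetric about the axis, and was not computed.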